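`CCC(=O)[C:10]1=[CH:8][N:2](C)[C:4](=[O:3])[C:6]1=[O:9]`

Look with me at the five-membered ring as drawn. N2 carries a methyl group. Next to it stands C4, a carbonyl carbon bearing O3, and next to that C6, a second carbonyl carbon bearing O9. C6 is bonded to C10, which carries the propanoyl group, and a double bond runs from C10 to C8, the ring carbon that bears a hydrogen and closes back to N2.

Here is the step: `CCC(=O)[C:10]1=[CH:8][N:2](C)[C:4](=[O:3])[C:6]1=[O:9]>>CCC(=O)[C:10](/[CH:8]=[N:2]/C)=[C:6]=[O:9].[C-:4]#[O+:3]`. As drawn, from left to right, this step is a loss of carbon monoxide from a pyrrole-2,3-dione to an imidoylketene.

What must change? Two bonds break, N2-C4 and C4-C6, and C4 leaves with O3 as carbon monoxide, in which C4-O3 rises to a triple bond. In what remains, N2-C8 rises to a double bond, C10-C8 drops to a single bond and C6-C10 rises to a double bond. So how high is the saddle point on the way there? And is its height one number, or several?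

Let us settle the terms: unless the sentence names something else, read every energy as electronic energy at ωB97M-V/def2-TZVP on geometries from B3LYP-D3(BJ)/def2-SVP in the gas phase and every barrier as measured from the reactant at its lowest located minimum. Start with the bare electronic energy, where the calculation gives a 38.8 kcal/mol barrier above the reactant at its lowest located minimum, in electronic energy at ωB97M-V/def2-TZVP//B3LYP-D3(BJ)/def2-SVP in the gas phase.

What comes with the next kind of energy? You get a 35.6 kcal/mol barrier above the reactant at its lowest located minimum, in electronic energy with zero-point energy at ωB97M-V/def2-TZVP//B3LYP-D3(BJ)/def2-SVP in the gas phase. Enthalpy comes next, with a 36.3 kcal/mol barrier above the reactant at its lowest located minimum, in enthalpy at ωB97M-V/def2-TZVP//B3LYP-D3(BJ)/def2-SVP in the gas phase. Free energy brings a 34.4 kcal/mol barrier above the reactant at its lowest located minimum, in free energy (harmonic, 1 atm) at ωB97M-V/def2-TZVP//B3LYP-D3(BJ)/def2-SVP in the gas phase. Switch the standard state and you have a 34.4 kcal/mol barrier above the reactant at its lowest located minimum, in free energy (harmonic, 1 M) at ωB97M-V/def2-TZVP//B3LYP-D3(BJ)/def2-SVP in the gas phase.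

Now the soft vibrations. The treatment of low modes after Grimme gives each vibration an entropy between that of a harmonic oscillator and that of a free rotor, closer to the rotor the softer the vibration, while zero-point energy and enthalpy stay harmonic. With this treatment you reach a 34.6 kcal/mol barrier above the reactant at its lowest located minimum, in free energy (low modes after Grimme, 1 atm) at ωB97M-V/def2-TZVP//B3LYP-D3(BJ)/def2-SVP in the gas phase. Switch the standard state once more and you have a 34.6 kcal/mol barrier above the reactant at its lowest located minimum, in free energy (low modes after Grimme, 1 M) at ωB97M-V/def2-TZVP//B3LYP-D3(BJ)/def2-SVP in the gas phase.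

From where do we count? One molecule stands on the left of the arrow, so there is no complex of two partners to consider. The end of the path offers a starting point of its own. Counted from there, the saddle point stands at a 38.8 kcal/mol barrier above the minimum at the reactant end of the path, in electronic energy at ωB97M-V/def2-TZVP//B3LYP-D3(BJ)/def2-SVP in the gas phase.

Where does the step lead? The step has a reaction energy of 25.2 kcal/mol between the minima at the two ends of the path, in electronic energy at ωB97M-V/def2-TZVP//B3LYP-D3(BJ)/def2-SVP in the gas phase. The calculation finds a reaction energy of 33.7 kcal/mol between the minima at the two ends of the path, in electronic energy at B3LYP-D3(BJ)/def2-SVP in the gas phase.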